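At the reactant end of the path every bond still stands as drawn in `CC(=O)O[CH:4]=[CH2:9].O=[N+]([O-])c1cccc([C:10](=[O:6])[O:2][OH:5])c1>>CC(=O)O[C@H:4]1[CH2:9][O:5]1.O=[N+]([O-])c1cccc([C:10]([OH:6])=[O:2])c1`. As drawn, from left to right, this step is an epoxidation of an alkene by a peracid (the Prilezhaev reaction).

The alkene `[CH2:9]=[CH:4]OC(C)=O` carries an acetate group on C4 through an oxygen, and C9 is the methylene end of the double bond C9-C4. The peracid `[O:6]=[C:10]([O:2][OH:5])c1cccc([N+](=O)[O-])c1` has a nitro group on its benzene ring. Its reacting group runs from C10 through O2 to O5, with H5 on O5, and O6 is the second oxygen on C10, joined to it by a double bond.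

Now compare the two sides of the arrow. The product `CC(=O)O[C@H:4]1[CH2:9][O:5]1` has a three-membered ring with one oxygen in it, and the other product `[O:2]=[C:10]([OH:6])c1cccc([N+](=O)[O-])c1` is the carboxylic acid of the same nitro-substituted ring. Reading the labels across, O5 is the oxygen that enters the new ring: C9-O5 and C4-O5 form, and O5-O2 breaks. O2 stays on C10. H5 changes oxygen as well: O5-H5 breaks and H5-O6 forms. C9-C4 drops to a single bond. On the acid side, O2-C10 rises to a double bond and C10-O6 drops to a single bond. The acetate group, the nitro group and the benzene ring stay as they are.

Now to the calculation. What follows is electronic energy at B3LYP-D3(BJ)/def2-SVP in the gas phase wherever nothing else is named, with each barrier counted from the complex of the two partners. The bond orders are of Wiberg's kind, in the IAO basis.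

Where on the way does the transition state lie? The transition state lies at 29% of the stretch of the path in which the bonds change. And how high does it stand? The calculation gives a barrier in electronic energy above the complex of the two partners at B3LYP-D3(BJ)/def2-SVP in the gas phase that comes to 19.1 kcal/mol. Beside it stands a barrier in electronic energy above the complex of the two partners at ωB97M-V/def2-TZVP//B3LYP-D3(BJ)/def2-SVP in the gas phase that comes to 28.0 kcal/mol.

How far have the bonds come at that point? Judged by how far the bond changes have come at the transition state, 24% on average (under 40% early, over 60% late), the transition state is early; the per cent of the stretch says where it lies on the way, which is another measure.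

Do the bonds change together or one after the other? Along the path O5-O2 changes before C4-O5, and along the path C9-O5 changes before C4-O5. Along the path the bonds change in one stage.

Where on the stretch do the two new bonds to O5 reach their midpoints? C9-O5 is half changed at 38% of the stretch of the path in which the bonds change, and C4-O5 is half changed at 61% of that stretch.

And what of H5? Along the path O5-H5 and H5-O6 change together, and along the path O5-H5 lags behind O5-O2.

Look now at O5 and its neighbours C9, C4, H5 and O2. 52% into the stretch of the path in which the bonds change, the electronic energy at B3LYP-D3(BJ)/def2-SVP in the gas phase stands at 11.4 kcal/mol above the complex of the two partners; C9-O5 is 1.74 Å long (bond order 0.67), C4-O5 is 2.00 Å long (0.39), H5-O6 is 1.64 Å long (0.17), O5-H5 is 1.03 Å long (0.68), O5-O2 is 2.07 Å long (0.20).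

Then turn to H5 and O6. 97% into that stretch the energy stands at -33.4 kcal/mol; C9-O5 is 1.41 Å long (bond order 0.94), C4-O5 is 1.60 Å long (0.80), H5-O6 is 1.00 Å long (0.70), O5-H5 is 1.62 Å long (0.15), O5-O2 is 2.42 Å long (0.01). At 97% of that stretch the path is not yet at its end: the energy there lies 19.7 kcal/mol above the minimum at the product end of the path. The step as a whole has a reaction energy in electronic energy between the minima at the two ends of the path at B3LYP-D3(BJ)/def2-SVP in the gas phase that comes to -53.1 kcal/mol.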